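Student: When this ring meets the alkyne, what happens to its bonds, and how high is the barrier?

Tutor: What does the system look like at its saddle point, and where does each changing bond stand by then? Start from the drawing: `NC(=O)[c:6]1nc[cH:3][n:1][n:8]1.CC(C)(OC(F)(F)F)[C:5]#[CH:7]>>CC(C)(OC(F)(F)F)[c:5]1[c:6](C(N)=O)nc[cH:3][cH:7]1.[N:1]#[N:8]`. The step drawn here, read from left to right, is a Diels-Alder reaction of a triazine or pyridazine with an alkyne in which dinitrogen leaves in the same kinetic step. From the saddle point the path followed at this level leads down to the aromatic ring and dinitrogen; at the bicyclic adduct's geometry, far below the saddle point, it crosses a nearly flat shelf, falling only a little, without stopping at a minimum: on this path cycloaddition and loss of dinitrogen are one step.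

Now look at the two molecules. Partner A is `NC(=O)[c:6]1nc[cH:3][n:1][n:8]1`, which bears N1, C3, C6 and N8, and partner B is `[CH:7]#[C:5]C(C)(C)OC(F)(F)F`, which bears C5 and C7. Partner A is a six-membered ring with three nitrogen atoms. In that ring, C6 carries the amide group and C3 carries a hydrogen. In partner B, C7 is the alkyne end with its hydrogen, and C5 carries a carbon with two methyl groups and a trifluoromethoxy group. Two bonds form, C6-C5 and C3-C7. Two bonds break, C6-N8 and N1-C3, and this frees N1 and N8 as dinitrogen.

How long are these four bonds at the saddle point? The optimised structure has C6-C5 at 2.38 Å and C3-C7 at 2.05 Å and C6-N8 at 1.38 Å and N1-C3 at 1.38 Å at the transition state. The reactant ring has C6-N8 measuring 1.34 Å at the reactant end of the path and N1-C3 measuring 1.33 Å.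

Charges are IAO charges and bond orders are Wiberg bond orders in the IAO basis, at B3LYP-D3(BJ)/def2-SVP. How far has each new bond come? The bond order of C3-C7 at the transition state, 0.40, is larger than that of C6-C5, 0.27. Put as progress, C6-C5 has covered 20% of the way to its product bond order at the transition state, and C3-C7 has covered 28% of the way to its product bond order. And the ring bonds? The bond order of C6-N8 at the transition state, 1.24, and that of N1-C3, 1.24, are about the same, and along the path N1-C3 and C6-N8 change together. At the same point the alkyne bond has a bond order of 2.44 for C5-C7 at the transition state, and the bond between the leaving nitrogens has a bond order of 1.61 for N8-N1.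

In what sequence do the changes come? Along the path C6-C5 changes before C6-N8, and along the path C3-C7 changes before N1-C3. Where, then, does the saddle point lie between the two ends? The four forming and breaking bonds have made 20% of their change in bond order on average at the transition state, and the transition state is early. The path runs in two stages through a single transition state, with no minimum between them.

Which partner gives electrons? In the calculation, partner B has given up 0.04 e of charge at the transition state, and partner A has taken up 0.04 e of charge at the transition state. The frontier orbitals stand this way: the gap from the HOMO of partner A to the LUMO of partner B at B3LYP-D3(BJ)/def2-SVP, 7.1 eV, is larger than the gap from the HOMO of partner B to the LUMO of partner A at B3LYP-D3(BJ)/def2-SVP, 5.4 eV.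

Now we can turn to the energies. Unless the sentence names something else, read every energy as electronic energy at ωB97X-D/def2-SVP on geometries from B3LYP-D3(BJ)/def2-SVP in the gas phase and every barrier as measured from the separated molecules. What does it cost to bend each partner into shape, and what comes back from their contact? The 20.9 kcal/mol of electronic energy to distort partner A, the 16.6 kcal/mol of electronic energy to distort partner B and the electronic interaction energy of -21.7 kcal/mol between them add up to the barrier of 15.8 kcal/mol in electronic energy above the separated molecules at B3LYP-D3(BJ)/def2-SVP in the gas phase.

So how high is the climb? The calculation puts it at a barrier of 19.6 kcal/mol in electronic energy above the separated molecules at ωB97X-D/def2-SVP//B3LYP-D3(BJ)/def2-SVP in the gas phase. And where does the step end? It ends with a reaction energy of -104.6 kcal/mol in electronic energy between the separate, relaxed molecules of the two sides at ωB97X-D/def2-SVP//B3LYP-D3(BJ)/def2-SVP in the gas phase.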